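`CO[c:3]1o[cH:1][cH:2][cH:7]1.c1coc(C[CH:5]=[O:9])c1`

Six atoms make the ring in which the bonds change: C1, C2, C7, C3, O9, C5, and back to C1. I read them off the reaction as drawn for the 2-furyl member: `CO[c:3]1o[cH:1][cH:2][cH:7]1.c1coc(C[CH:5]=[O:9])c1>>CO[C@@:3]12O[C@@H:1]([CH:2]=[CH:7]1)[C@@H:5](Cc1ccco1)[O:9]2`. C1 and C3 are the two carbons beside the ring oxygen of `CO[c:3]1[cH:7][cH:2][cH:1]o1`, and C3 holds the methoxy group. C5 and O9 are the carbonyl of the aldehyde. Two bonds form: C1-C5 and C3-O9. C5-O9 drops to a single bond. C2-C7 rises to a double bond. C1-C2 drops to a single bond, and so does C7-C3.

Now the one change. The partner `COc1ccco1` is common to both reactions. The aldehyde is what differs. In `[O:9]=[CH:5]Cc1ccco1` a methylene on C5 carries the 2-furyl group. In `[O:9]=[CH:5]CC1OCCO1` that methylene carries the 1,3-dioxolan-2-yl group. So the changed group stands on a neighbour of C5, one carbon off, and on no atom that gains a bond.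

I put my questions down. What does this swap do to the barrier? Does C1-C5, the bond at C5, feel it? Does C3-O9? Where does the step end?

The barrier comes first, and I fix the convention for it: unless something else is named, barriers are counted from the separated molecules and given in electronic energy, in the gas phase, at ωB97M-V/def2-TZVP//B3LYP-D3(BJ)/def2-SVP. In the calculation, from the 2-furyl member to the 1,3-dioxolan-2-yl member the barrier in electronic energy above the separated molecules at ωB97M-V/def2-TZVP//B3LYP-D3(BJ)/def2-SVP in the gas phase goes up by 2.7 kcal/mol, from 12.0 kcal/mol to 14.7 kcal/mol.

On to the two transition states. The group hangs one carbon away from C5. The bond to ask about is C1-C5, and then C3-O9. How long is each one, and how far has each come? I need a measure for that: the bond orders are of Wiberg's kind, in the IAO basis, at B3LYP-D3(BJ)/def2-SVP. I set the two members side by side. The two members are about the same in the C1-C5 distance, the C3-O9 distance, the share of its change in bond order that C1-C5 has made and the share of its change in bond order that C3-O9 has made, all at the transition state.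

Now I look inside each member and compare its two new bonds. I start with the 2-furyl group in place. At the transition state of the 2-furyl member, C3-O9 is less advanced than C1-C5. I swap in the other group. At the transition state of the 1,3-dioxolan-2-yl member, C1-C5 is further along than C3-O9.

Where on the path does each saddle point stand? The transition state is central in both members.

I move on to the products, each with both new bonds closed. Where does the step end? The reaction energy in electronic energy between the separate, relaxed molecules of the two sides at ωB97M-V/def2-TZVP//B3LYP-D3(BJ)/def2-SVP in the gas phase for the 2-furyl member, -8.5 kcal/mol, is lower than that for the 1,3-dioxolan-2-yl member, -7.0 kcal/mol.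

One last look at the two barriers, from the level of the geometries. The barrier in electronic energy above the separated molecules at B3LYP-D3(BJ)/def2-SVP in the gas phase for the 1,3-dioxolan-2-yl member, 12.6 kcal/mol, is higher than that for the 2-furyl member, 9.9 kcal/mol.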